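Start at the reactant end of the path and trust only what the drawing shows: `CS[C:4](=[S:5])[O:1][c:3]1ccc(C(C)=O)cc1>>CS[C:4]([S:5][c:3]1ccc(C(C)=O)cc1)=[O:1]`. On the left, C4 carries a methylthio group, a double bond to S5 and a single bond to O1. O1 in turn is bonded to C3, a carbon of the ring. The ring has six carbon atoms and bears an acetyl group para to the oxygen link. On the right, the same atoms stand in a different order: S5 lies between C4 and C3, and O1 is bonded to C4 alone. Check the arrow atom by atom. C3-S5 forms. C3-O1 breaks. O1-C4 rises to a double bond, and C4-S5 drops to a single bond. The methylthio group and the acetyl group appear on both sides untouched, and no atom comes in from outside or leaves. O1 and S5 are bonded to C4 on each side of the arrow, so the chain of O1, C4 and S5 stays in one piece and C3 changes its partner. As drawn, from left to right, this step is a 1,3 shift of an aryl group from oxygen to sulfur in O-aryl thiono compounds.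

A drawing holds no energies and no distances, and a sceptic takes neither from it. Two things remain open: how high the path goes, and where along it the saddle point lies. For all that comes, unless the sentence names something else, read every energy as electronic energy at B3LYP-D3(BJ)/def2-SVP in the gas phase and every barrier as measured from the minimum at the reactant end of the path. Further, by bond order is meant the Wiberg bond order in the IAO basis.

C3 is the atom to watch: it holds O1 on the left and S5 on the right. How far from C3 does S5 stand on the way, and how far O1? 26% of the way along the stretch of the path in which the bonds change, the electronic energy at B3LYP-D3(BJ)/def2-SVP in the gas phase lies 30.1 kcal/mol above the minimum at the reactant end of the path; C3-S5 measures 2.41 Å (bond order 0.24), C3-O1 measures 1.62 Å (0.75). Along the path the bonds change in one stage.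

Where does the transition state lie? 48% of the stretch of the path in which the bonds change lies before the transition state. And how far have the bond changes come there? Judged by how far the bond changes have come at the transition state, 53% on average (under 40% early, over 60% late), the transition state is central; the per cent of the stretch says where it lies on the way, which is another measure. How high does that saddle point stand? The calculation assigns it a 38.5 kcal/mol barrier in electronic energy above the minimum at the reactant end of the path at B3LYP-D3(BJ)/def2-SVP in the gas phase. What does a second level say on the same geometry? It gives a 39.7 kcal/mol barrier in electronic energy above the minimum at the reactant end of the path at ωB97M-V/def2-TZVP//B3LYP-D3(BJ)/def2-SVP in the gas phase.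

The drawing on the right wants C3 bonded to S5 and O1 bonded to C4 alone. O1 is the atom to look at next. What is left of C3-O1 beyond the saddle point, and what has become of C3-S5? 99% of the way along the stretch of the path in which the bonds change, the electronic energy at B3LYP-D3(BJ)/def2-SVP in the gas phase lies 9.8 kcal/mol above the minimum at the reactant end of the path; C3-S5 measures 1.94 Å (bond order 0.95), C3-O1 measures 2.29 Å (0.03). The point at 99% of that stretch is not the path's end: its energy stands 22.9 kcal/mol above the minimum at the product end of the path. The step comes out with a -13.1 kcal/mol reaction energy in electronic energy between the minima at the two ends of the path at B3LYP-D3(BJ)/def2-SVP in the gas phase.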